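How far have the two new bonds come at the transition state of `C[C:9]#[N+:2][S-:8].C[C:4](C)=[N:5]CC#N>>C[C:9]1=[N:2][S:8][C:4](C)(C)[N:5]1CC#N`, and how high does the path climb to reach it?

The step drawn here, read from left to right, is a 1,3-dipolar cycloaddition of a nitrile sulfide to an imine.

Partner A is `C[C:9]#[N+:2][S-:8]`, which bears N2, S8 and C9, and partner B is `C[C:4](C)=[N:5]CC#N`, which bears C4 and N5. In partner A, C9 carries a methyl group and is triply bonded to N2. N2 bears a positive formal charge and is joined to S8, which bears a negative formal charge. In partner B, C4 carries two methyl groups and is doubly bonded to N5. N5 carries a methylene group, and that methylene group ends in the cyano group.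

Reading across the arrow, C9-N5 forms and S8-C4 forms. C9-N2 drops to a double bond, N5-C4 drops to a single bond, and the formal charges on N2 and S8 are gone from the drawing. The product is a five-membered ring. Its quaternary carbon C4 holds both methyl groups, and the group with the cyano end stays on N5. What is open is the shape of the saddle point on the way there, the direction in which electrons move, and the height of the climb.

Start with the saddle point, which shows lengths of 2.05 Å for C9-N5 and 2.79 Å for S8-C4 at the transition state. The product end has a C9-N5 distance of 1.40 Å at the product end of the path and an S8-C4 distance of 1.88 Å. How far has each new bond come? By bond order is meant the Wiberg bond order in the IAO basis, by charge the IAO charge, at B3LYP-D3(BJ)/def2-SVP. C9-N5 has covered 29% of the way to its product bond order at the transition state, and S8-C4 has covered 24% of the way to its product bond order. The bond order of C9-N5 at the transition state, 0.32, is larger than that of S8-C4, 0.22. What of the two bonds that lose order? The optimised structure has a C9-N2 bond order of 2.20 at the transition state and an N5-C4 bond order of 1.61. Where, then, does this point lie between reactant and product? This is an early transition state.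

Which partner gives electrons on the way there? Partner B has given up 0.03 e of charge at the transition state, and partner A has taken up 0.03 e of charge at the transition state. And the orbitals of the separate partners? For these, the gap from the HOMO of partner B to the LUMO of partner A at B3LYP-D3(BJ)/def2-SVP, 6.9 eV, is larger than the gap from the HOMO of partner A to the LUMO of partner B at B3LYP-D3(BJ)/def2-SVP, 5.1 eV.

Now the height of the climb. Barriers are counted from the complex of the two partners; unless something else is named they are given in electronic energy, in the gas phase, at M06-2X/def2-TZVP//B3LYP-D3(BJ)/def2-SVP. The calculation assigns this step a barrier of 17.5 kcal/mol in electronic energy above the complex of the two partners at M06-2X/def2-TZVP//B3LYP-D3(BJ)/def2-SVP in the gas phase. How does a surrounding medium act on the climb? Going from the gas phase to the SMD (solvation model based on density) continuum model of acetonitrile at B3LYP-D3(BJ)/def2-SVP, in electronic energy, raises the barrier, counted from the separated molecules, by 3.4 kcal/mol.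

Where does the step end? The path closes at the five-membered ring, with a -30.4 kcal/mol reaction energy in electronic energy between the minima at the two ends of the path at M06-2X/def2-TZVP//B3LYP-D3(BJ)/def2-SVP in the gas phase.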